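Read `[CH:3]#[N+:7][S-:8].C[C:1]#[CH:6]>>C[c:1]1[s:8][n:7][cH:3][cH:6]1` for the bonds to be made and broken: C3-C6 and S8-C1 have to be made, while C3-N7 and C6-C1 stay in place and are drawn with a new order. As drawn, from left to right, this step is a 1,3-dipolar cycloaddition of a nitrile sulfide to an alkyne.

What are the two molecules? The nitrile sulfide `[CH:3]#[N+:7][S-:8]` is a chain of three heavy atoms: carbon C3, nitrogen N7 and sulfur S8. C3 bears one hydrogen, and its link to N7, the bond C3-N7, is drawn as a triple bond. N7 carries the formal plus charge and S8 the formal minus charge, and S8 stands at the end of the chain. The alkyne `[CH:6]#[C:1]C` has its triple bond between C1 and C6. What sits on those two carbons? C1 bears a methyl group, C6 one hydrogen. The alkyne therefore has two different ends, and the drawing tells you which end meets which.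

C3 and S8 are the two ends of the nitrile sulfide, and each of them takes one carbon of the alkyne. Which one takes which? C3 bonds to C6, the carbon with the hydrogen, and S8 bonds to C1, the carbon with the methyl group. Does any bond have to be broken outright? None does in this drawing: every atom of both molecules stands in the product.

What is new in the product `C[c:1]1[cH:6][cH:3][n:7][s:8]1`? A five-membered ring, closed by C3-C6 and S8-C1, with C3-N7 and C6-C1 now among its bonds. The formal charges on N7 and S8 are gone from the drawing. C3 and C6 each bear a hydrogen, C1 bears the methyl group, and N7 and S8 carry no substituent.

In this class two molecules meet at the saddle point; level, geometries and harmonic frequencies: B3LYP-D3(BJ)/def2-SVP; ideal gases, 298.15 K, 1 atm each; barriers count from the separated molecules. From electronic to Gibbs free energy a barrier adds three changes: zero-point energy, thermal enthalpy, and entropy times minus the temperature. This reaction's barrier: 7.0 kcal/mol in electronic energy, 17.3 kcal/mol in free energy; the correction is +10.3 kcal/mol. The entropy term alone comes to +9.9 kcal/mol: at the saddle point two molecules move as one unit, and free motion has turned into vibration. In the 337 reactions counted for this class the median correction is +12.0 kcal/mol, four in five from +10.6 kcal/mol to +13.8 kcal/mol; here it lies under that range. Adding 12.0 kcal/mol to the electronic barrier of each of these reactions gave the one in free energy to within 1.8 kcal/mol in at least four cases in five: the margin to keep. For this reaction the sum is 19.0 kcal/mol, the computed barrier 17.3 kcal/mol: a gap of 1.7 kcal/mol, inside the margin; the margin is the longer of that range's two sides from the median, so a reaction beyond the end nearer the median can still lie inside it.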